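What is meant by "the barrier" of this step, when several numbers can be quoted for one saddle point?

Let us begin with what the drawing shows: `CCC(=O)/[CH:8]=[CH:3]/[CH2:6][S:4][C:2]#[N:1]>>CCC(=O)[C@@H:8]([CH:3]=[CH2:6])[N:1]=[C:2]=[S:4]`. C8 carries the carbonyl group of an ethyl ketone and is double-bonded to C3. C3 is joined to the methylene carbon C6, and C6 carries S4. S4 in turn carries the cyano group, made of C2 and N1. As drawn, from left to right, this step is a [3,3]-sigmatropic rearrangement of an allylic cyanate or thiocyanate to an isocyanate or isothiocyanate. As drawn, N1-C8 forms and S4-C6 breaks. C6-C3 rises to a double bond, C3-C8 drops to a single bond, C2-S4 rises to a double bond, and N1-C2 drops from a triple to a double bond. At the transition state the reacting atoms form a ring of six atoms, with the carbonyl group on C8 s-cis.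

What might one expect from these structures? The forecaster reasoned that the isothiocyanate should be the more stable isomer. It reasoned that the new nitrogen-carbon bonding should be stronger than the sulfur-carbon bonding it replaces. The forecaster argued that conjugation of the alkene with the carbonyl group would be lost in the product. That loss should eat into the exothermicity of a plain allylic thiocyanate. The reaction was still expected to run downhill. For the climb, the forecaster thought that the acyl group on C8 would slightly disfavour partial positive character there. It also thought that the s-cis carbonyl oxygen would repel the incoming nitrogen.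

Now we need a convention: the level is ωB97M-V/def2-TZVP//B3LYP-D3(BJ)/def2-SVP in the gas phase, the energies are given in electronic energy and a barrier is counted from the reactant at its lowest located minimum, unless something else is named. For this saddle point the calculation finds a barrier of 27.7 kcal/mol at ωB97M-V/def2-TZVP//B3LYP-D3(BJ)/def2-SVP in the gas phase, in electronic energy, above the reactant at its lowest located minimum. The blind forecast of 29.0 kcal/mol for the barrier in electronic energy above the reactant at its lowest located minimum at ωB97M-V/def2-TZVP//B3LYP-D3(BJ)/def2-SVP in the gas phase lies 1.3 kcal/mol over the calculated value and counts as a hit.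

Keep that saddle point and change the kind of energy, one term at a time. First comes a barrier of 27.2 kcal/mol at ωB97M-V/def2-TZVP//B3LYP-D3(BJ)/def2-SVP in the gas phase, in electronic energy with zero-point energy, above the reactant at its lowest located minimum. Next on the way stands a barrier of 26.7 kcal/mol at ωB97M-V/def2-TZVP//B3LYP-D3(BJ)/def2-SVP in the gas phase, in enthalpy, above the reactant at its lowest located minimum. The free energy of activation is the difference in free energy between the transition state and the reactant. For this step it appears as a barrier of 28.6 kcal/mol at ωB97M-V/def2-TZVP//B3LYP-D3(BJ)/def2-SVP in the gas phase, in free energy (harmonic, 1 atm), above the reactant at its lowest located minimum. The other standard state gives a barrier of 28.6 kcal/mol at ωB97M-V/def2-TZVP//B3LYP-D3(BJ)/def2-SVP in the gas phase, in free energy (harmonic, 1 M), above the reactant at its lowest located minimum. Treating the low modes separately gives a barrier of 28.1 kcal/mol at ωB97M-V/def2-TZVP//B3LYP-D3(BJ)/def2-SVP in the gas phase, in free energy (low modes after Grimme, 1 atm), above the reactant at its lowest located minimum. That treatment at the other standard state gives a barrier of 28.1 kcal/mol at ωB97M-V/def2-TZVP//B3LYP-D3(BJ)/def2-SVP in the gas phase, in free energy (low modes after Grimme, 1 M), above the reactant at its lowest located minimum.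

Now keep the geometries and change the method: with the saddle point and the minima on both sides kept as optimised at B3LYP-D3(BJ)/def2-SVP, the barrier in electronic energy above the reactant at its lowest located minimum in the gas phase comes to 18.4 kcal/mol at B3LYP-D3(BJ)/def2-SVP, 23.6 kcal/mol at PBE0-D3(BJ)/def2-TZVP, 26.7 kcal/mol at ωB97X-D/6-311+G(d,p), 26.1 kcal/mol at ωB97X-D/def2-SVP and 27.7 kcal/mol at ωB97M-V/def2-TZVP. Take the shifts one at a time. With B3LYP-D3(BJ)/def2-SVP as the reference, PBE0-D3(BJ)/def2-TZVP//B3LYP-D3(BJ)/def2-SVP gives a barrier, counted from the reactant at its lowest located minimum, that is 5.2 kcal/mol higher, in electronic energy in the gas phase. In the same way, with B3LYP-D3(BJ)/def2-SVP as the reference, ωB97X-D/def2-SVP//B3LYP-D3(BJ)/def2-SVP gives a barrier, counted from the reactant at its lowest located minimum, that is 7.7 kcal/mol higher, in electronic energy in the gas phase. Finally, with B3LYP-D3(BJ)/def2-SVP as the reference, ωB97X-D/6-311+G(d,p)//B3LYP-D3(BJ)/def2-SVP gives a barrier, counted from the reactant at its lowest located minimum, that is 8.3 kcal/mol higher, in electronic energy in the gas phase.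

That leaves the place where the step leads. The path ends with a 1.1 kcal/mol reaction energy at ωB97M-V/def2-TZVP//B3LYP-D3(BJ)/def2-SVP in the gas phase, in electronic energy, between the minima at the two ends of the path. The geometry's own method gives a -5.7 kcal/mol reaction energy at B3LYP-D3(BJ)/def2-SVP in the gas phase, in electronic energy, between the minima at the two ends of the path. The step also has a -1.6 kcal/mol reaction energy at ωB97M-V/def2-TZVP//B3LYP-D3(BJ)/def2-SVP in the gas phase, in electronic energy, between the reactant and the product, each at its lowest located minimum. The blind forecast of -5.0 kcal/mol for the reaction energy in electronic energy between the reactant and the product, each at its lowest located minimum at ωB97M-V/def2-TZVP//B3LYP-D3(BJ)/def2-SVP in the gas phase lies 3.4 kcal/mol under the calculated value.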